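Student: In what sequence do the bonds of this four-atom swap change, and how high is the climb?

Let us start with what the drawing shows. The reactant is `[H]/N=C/NC(=C)O`, with labels `[H]/N=[CH:1]/[NH:4][C:3](=C)[OH:8]`. C1 is a carbon with one hydrogen, doubly bonded to an imino nitrogen and singly bonded to N4. N4 carries a hydrogen and links C1 to C3. C3 bears a terminal methylene group through a double bond, and it also bears the hydroxyl oxygen O8. The products are `[H]/N=[CH:1]/[OH:8]` and `C=[C:3]=[NH:4]`. To get there, C1-O8 forms, N4-C1 breaks and C3-O8 breaks, and N4-C3 rises to a double bond. The hydroxyl hydrogen stays on O8 and the hydrogen on N4 stays where it is. The reacting atoms C1, N4, C3 and O8 make up a ring of four atoms at the transition state.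

What would one expect from the structures alone? A forecaster who saw no number reasoned that C1 is only a moderate electrophile, since it thought the lone pair of N4 feeds that carbon. It reasoned that four-centre steps with a small ring and poor orbital alignment should carry a high intrinsic barrier, and it expected the products to be costly, so that the transition state would be pushed toward the product side. The forecaster thought the move of O8 toward C1 the easier motion, so it expected the new bond to change before the old bond from C3 to O8. It expected the fragmentation to follow as a distinct second phase, so the path would run in two stages through one late transition state.

Now we walk the path. Two conventions come in here: barriers are counted from the minimum at the reactant end of the path; unless something else is named they are given in electronic energy, in the gas phase, at B3LYP-D3(BJ)/def2-SVP. Also, bond orders are Wiberg bond orders in the IAO basis and charges are IAO charges.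

Look at the distance between O8 and C1, and at the two old single bonds of the ring. 25% into the stretch of the path in which the bonds change, the electronic energy at B3LYP-D3(BJ)/def2-SVP in the gas phase stands at 34.7 kcal/mol above the minimum at the reactant end of the path; C1-O8 is 2.24 Å long (bond order 0.04), N4-C1 is 1.45 Å long (0.98), C3-O8 is 1.38 Å long (1.00).

Next, look at the same three bonds on the product side of the summit. 75% into that stretch the energy stands at 84.7 kcal/mol; C1-O8 is 1.47 Å long (bond order 0.82), N4-C1 is 2.14 Å long (0.18), C3-O8 is 1.62 Å long (0.59).

Where is the summit between these two points? The transition state lies at 64% of the stretch of the path in which the bonds change. On that position, the blind forecast that the transition state would be late does not hold: judged by how far the bond changes have come, the transition state is central.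

How high is it? At the top of the path the calculation finds a barrier of 88.3 kcal/mol in electronic energy above the minimum at the reactant end of the path at B3LYP-D3(BJ)/def2-SVP in the gas phase. Single-point energies on the same geometries give a barrier of 83.7 kcal/mol in electronic energy above the minimum at the reactant end of the path at ωB97M-V/def2-TZVP//B3LYP-D3(BJ)/def2-SVP in the gas phase. As for the height, the blind forecast of 42.0 kcal/mol for the barrier in electronic energy above the minimum at the reactant end of the path at B3LYP-D3(BJ)/def2-SVP in the gas phase was 46.3 kcal/mol too low.

Now your question about the sequence. For the two bonds at C1, along the path N4-C1 and C1-O8 change together. For the two bonds at N4 and O8 that are given up, at the transition state, N4-C1 is further along than C3-O8. The blind forecast that C1-O8 would change before C3-O8 along the path has the numbers leaning in its favour: they put C1-O8 ahead on the product side of the summit, though not by enough on every measure for a firm call.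

That leaves the shape of the path as a whole: the forecast that the path would run in two stages does not hold: the path runs in one stage.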